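Question: how high is the barrier of the cycloaddition `CC[C:4]1=[CH:7][CH:2]=[CH:9]C1.O=C[C:8](F)=[CH2:1]>>CC[C@:4]12C[C@H:9]([CH:2]=[CH:7]1)[C@@:8](F)(C=O)[CH2:1]2`, how long are the two forming bonds at its saddle point, and where on the path does that saddle point lie?

The forecaster could see the drawn structures, the list of bonds that change, the level and the medium. It could see no energy, no length and no bond order. What the drawings show is this: partner A is `CC[C:4]1=[CH:7][CH:2]=[CH:9]C1`, which bears C2, C4, C7 and C9, and partner B is `[CH2:1]=[C:8](F)C=O`, which bears C1 and C8. In partner A the four labelled carbons run as a chain C4, C7, C2, C9 inside a ring of five atoms, and C4 bears the ethyl group. In partner B the methylene carbon C1 is doubly bonded to C8, and C8 bears both the fluorine and the aldehyde group. C4-C1 forms and C9-C8 forms, so a bicyclic skeleton closes. At the transition state the reacting atoms form a ring of six atoms, in the exo shape with the enal s-cis.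

The forecaster reasoned that the empty orbital of the enal should lean toward C1, since C8 carries both substituents. It therefore expected the contact at C1 to be the shorter of the two. The bond at C8 was expected to be the longer one, since the forecaster thought that a carbon with fluorine and the aldehyde group is shielded. On the barrier, the forecaster argued that a reactive cyclic diene and an activated enal should keep the climb moderate. It also reasoned that this pairing of the termini, the exo approach and the quaternary centre at C4 should push the value up. The forecaster concluded that the transition state would lie early, with both new bonds expected to be still long.

Now the calculation, beginning with geometry. The optimised saddle point has a single imaginary frequency of 444i cm-1, and the path runs in one stage. For the bond at the methylene end, the structure shows C4-C1 at 2.04 Å at the transition state; the forecast of 2.12 Å for C4-C1 was 0.08 Å too long, which counts as a hit. At the substituted carbon the same structure has C9-C8 at 2.47 Å. The forecast of 2.55 Å for C9-C8 was 0.08 Å too long, which counts as a hit. For reference, the finished adduct has C4-C1 at 1.57 Å at the product end of the path and C9-C8 at 1.58 Å.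

How far have the bonds come? A convention is needed here: the bond orders are of Wiberg's kind, in the IAO basis and the charges are IAO charges, at B3LYP-D3(BJ)/def2-SVP. Counted in that way, C4-C1 stands at 49% of its change in bond order at the transition state, and C9-C8 stands at 24% of its change in bond order. Over both of them, the two forming bonds have made 36% of their change in bond order on average. As to the place of the saddle point on the path, the blind forecast that the transition state would be early holds: this is an early transition state.

The energies remain, and their convention is the following: the level is ωB97M-V/def2-TZVP//B3LYP-D3(BJ)/def2-SVP in the gas phase and the energies are given in electronic energy, unless something else is named; a barrier is counted from the separated molecules. The adduct is reached with a reaction energy of -32.5 kcal/mol in electronic energy between the separate, relaxed molecules of the two sides at ωB97M-V/def2-TZVP//B3LYP-D3(BJ)/def2-SVP in the gas phase. The level at which the geometry was optimised allows the climb to be taken apart: the 16.1 kcal/mol of electronic energy to distort partner A, the 10.2 kcal/mol of electronic energy to distort partner B and the electronic interaction energy of -21.5 kcal/mol between them add up to the barrier of 4.8 kcal/mol in electronic energy above the separated molecules at B3LYP-D3(BJ)/def2-SVP in the gas phase. A second range-separated functional on the same structures yields a barrier of 13.0 kcal/mol in electronic energy above the separated molecules at ωB97X-D/def2-TZVP//B3LYP-D3(BJ)/def2-SVP in the gas phase. The value that the question asks for is a barrier of 11.4 kcal/mol in electronic energy above the separated molecules at ωB97M-V/def2-TZVP//B3LYP-D3(BJ)/def2-SVP in the gas phase. Concerning that height, the blind forecast of 18.0 kcal/mol for the barrier in electronic energy above the separated molecules at ωB97M-V/def2-TZVP//B3LYP-D3(BJ)/def2-SVP in the gas phase was 6.6 kcal/mol too high.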